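`F[C:2]([CH:1]=[CH2:6])=[CH2:5].c1csc([CH:4]=[O:7])c1`

Two bonds have to be made in this step: C6-C4 forms between a methylene end of the diene and the aldehyde carbon, and C5-O7 forms between the other methylene end and the aldehyde oxygen. In the drawn structures C6-C1 and C2-C5 each drop to a single bond, C1-C2 rises to a double bond, and C4-O7 drops to a single bond. The diene `[CH2:6]=[CH:1][C:2](=[CH2:5])F` carries its fluorine on C2, the aldehyde `[O:7]=[CH:4]c1cccs1` carries a thiophene ring on C4, and the product `FC1=CC[C@H](c2cccs2)OC1` keeps both groups on a new ring that holds one oxygen. The whole change, with labels, is `F[C:2]([CH:1]=[CH2:6])=[CH2:5].c1csc([CH:4]=[O:7])c1>>F[C:2]1=[CH:1][CH2:6][C@H:4](c2cccs2)[O:7][CH2:5]1`. At the saddle point the reacting atoms form a ring of six atoms, and the arrangement is endo. The saddle point and the minima on both sides were optimised at B3LYP-D3(BJ)/def2-SVP in the gas phase; every other level enters as a single point on those structures. How high is the barrier, and by how much does the number differ from level to level? One convention comes before the energies: unless something else is named, an energy here is an electronic energy at B3LYP-D3(BJ)/def2-SVP in the gas phase, and a barrier is counted from the separated molecules. The shifts are taken level by level, beginning with the same functional in another basis set: going from B3LYP-D3(BJ)/def2-SVP to B3LYP-D3(BJ)/6-31G(d)//B3LYP-D3(BJ)/def2-SVP, in electronic energy in the gas phase, moves the barrier, counted from the separated molecules, by 0.1 kcal/mol, which counts as about the same. With the basis set of the geometries kept, going from B3LYP-D3(BJ)/def2-SVP to PBE0-D3(BJ)/def2-SVP//B3LYP-D3(BJ)/def2-SVP, in electronic energy in the gas phase, lowers the barrier, counted from the separated molecules, by 2.3 kcal/mol. For the next level, going from B3LYP-D3(BJ)/def2-SVP to M06-2X/6-311+G(d,p)//B3LYP-D3(BJ)/def2-SVP, in electronic energy in the gas phase, raises the barrier, counted from the separated molecules, by 3.6 kcal/mol. In the same basis set as that one, going from B3LYP-D3(BJ)/def2-SVP to ωB97X-D/6-311+G(d,p)//B3LYP-D3(BJ)/def2-SVP, in electronic energy in the gas phase, raises the barrier, counted from the separated molecules, by 5.3 kcal/mol. For the remaining level, going from B3LYP-D3(BJ)/def2-SVP to ωB97M-V/def2-TZVP//B3LYP-D3(BJ)/def2-SVP, in electronic energy in the gas phase, raises the barrier, counted from the separated molecules, by 5.5 kcal/mol. What are the barriers themselves? For the geometry's own level the calculation gives a barrier in electronic energy above the separated molecules at B3LYP-D3(BJ)/def2-SVP in the gas phase that comes to 25.5 kcal/mol. The single point in the other basis set yields a barrier in electronic energy above the separated molecules at B3LYP-D3(BJ)/6-31G(d)//B3LYP-D3(BJ)/def2-SVP in the gas phase that comes to 25.3 kcal/mol. Next stands a barrier in electronic energy above the separated molecules at PBE0-D3(BJ)/def2-SVP//B3LYP-D3(BJ)/def2-SVP in the gas phase that comes to 23.1 kcal/mol. Then comes a barrier in electronic energy above the separated molecules at M06-2X/6-311+G(d,p)//B3LYP-D3(BJ)/def2-SVP in the gas phase that comes to 29.0 kcal/mol. The two remaining single points show a barrier in electronic energy above the separated molecules at ωB97X-D/6-311+G(d,p)//B3LYP-D3(BJ)/def2-SVP in the gas phase that comes to 30.8 kcal/mol and a barrier in electronic energy above the separated molecules at ωB97M-V/def2-TZVP//B3LYP-D3(BJ)/def2-SVP in the gas phase that comes to 30.9 kcal/mol.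

What does the step release or cost between the two sides? The computed answer for the geometry's own level is a reaction energy in electronic energy between the separate, relaxed molecules of the two sides at B3LYP-D3(BJ)/def2-SVP in the gas phase that comes to -19.2 kcal/mol. In the other basis set there is a reaction energy in electronic energy between the separate, relaxed molecules of the two sides at B3LYP-D3(BJ)/6-31G(d)//B3LYP-D3(BJ)/def2-SVP in the gas phase that comes to -18.7 kcal/mol. The following level has a reaction energy in electronic energy between the separate, relaxed molecules of the two sides at PBE0-D3(BJ)/def2-SVP//B3LYP-D3(BJ)/def2-SVP in the gas phase that comes to -28.2 kcal/mol. After it stands a reaction energy in electronic energy between the separate, relaxed molecules of the two sides at M06-2X/6-311+G(d,p)//B3LYP-D3(BJ)/def2-SVP in the gas phase that comes to -22.2 kcal/mol. The series closes with a reaction energy in electronic energy between the separate, relaxed molecules of the two sides at ωB97X-D/6-311+G(d,p)//B3LYP-D3(BJ)/def2-SVP in the gas phase that comes to -20.4 kcal/mol and a reaction energy in electronic energy between the separate, relaxed molecules of the two sides at ωB97M-V/def2-TZVP//B3LYP-D3(BJ)/def2-SVP in the gas phase that comes to -21.4 kcal/mol.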